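`COCC[S@H+:8][Si-:4](C)C>>COCC[S:8][SiH:4](C)C`

`COc1ccccc1C[S@@H+:8][Si-:4](C)C>>COc1ccccc1C[S:8][SiH:4](C)C`

Each of the two reactions drawn here, read from left to right, is a shift of a hydrogen from sulfur to silicon in the Lewis adduct of a silylene with a single thiol molecule, the second half of the insertion into the S-H bond, computed in the gas phase.

The single change in constitution between the two structures is the group on the methylene carbon bonded to sulfur: the methoxymethyl member has a methoxymethyl group there, the 2-methoxyphenyl member a 2-methoxyphenyl group. Everything else in the drawings is identical, apart from the reactants' opposite configurations at S8, which do not affect the barriers. In each reactant, S8 bears H8, the methylene carbon and Si4, with a formal positive charge; Si4 bears two methyl groups and S8, with a formal negative charge. In both reactions the Si4-H8 bond forms and the S8-H8 bond breaks, in the same step. S8 and Si4 stay joined by a bond drawn single on both sides. The changed group sits on neither reacting atom: the methylene carbon stands between it and S8, and that carbon and S8 stand between it and Si4. In the methoxymethyl member it is an open chain, a second methylene carrying a methoxy oxygen. In the 2-methoxyphenyl member it is a benzene ring joined through one ring carbon, with the methoxy group on the neighbouring ring carbon. Each product is neutral: S8 bears two bonds, to the methylene carbon and Si4; Si4 bears four, to S8, the former H8 and the two methyl groups.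

The geometries come from B3LYP-D3(BJ)/def2-SVP for both kinds of energy, the harmonic frequencies from the same level; the level B3LYP-D3(BJ)/def2-SVP and the gas phase apply to every barrier here; either member's barrier starts from the reactant at its lowest located minimum; which barrier is the lower is said only for gaps over 1.0 kcal/mol; to get the zero-point-corrected energy, the harmonic vibrations' zero-point energy is added to the electronic energy.

For the methoxymethyl member the barrier in electronic energy is 12.4 kcal/mol, for the 2-methoxyphenyl member it is 11.0 kcal/mol, a gap of 1.4 kcal/mol with the 2-methoxyphenyl member as the lower.

The methoxymethyl member's barrier stands at 10.1 kcal/mol and the 2-methoxyphenyl member's at 8.7 kcal/mol in the zero-point-corrected energy; the gap is 1.4 kcal/mol, and the lower barrier is the 2-methoxyphenyl member's.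

Going from electronic energy to the zero-point-corrected energy, the barrier of the methoxymethyl member moves by -2.3 kcal/mol, that of the 2-methoxyphenyl member by -2.3 kcal/mol: taken as the 2-methoxyphenyl member's barrier less the methoxymethyl member's, the gap is -1.4 kcal/mol before the change and after, the same to the tenth.

Taking the counted pairs of the class together, 123 pairs of 117 reactions, barriers move by 2.3 kcal/mol in the median, gaps by 0.1 kcal/mol, each taken without its sign; in eight of ten pairs the gap moves by 0.2 kcal/mol at most; taken over the 50 pairs whose gap is called in electronic energy: the same order in the zero-point-corrected energy in 49, the other order in none, too close to call in 1; the class's count takes in this pair too.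

When a further pair of the class is taken up, the gap in electronic energy carries over to the zero-point-corrected energy as it is, within 0.2 kcal/mol in eight cases of ten; against a gap's 0.1 kcal/mol, a barrier's own median move is 2.3 kcal/mol: twice as much or more; these numbers are on the change of the kind of energy alone, not on how true the harmonic treatment is.

Worked on this pair: a move of 0.0 kcal/mol, within the allowance of 0.2 kcal/mol; the order of the two holds, with the 2-methoxyphenyl member the lower in electronic energy as in the zero-point-corrected energy.

How often such an estimate holds was counted on some computed cases of the class; for further cases it may hold less often.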